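`COC(=O)C[N+:2](=[CH2:8])[O-:1].C[C:7]#[CH:4]>>COC(=O)C[N:2]1[CH2:8][CH:4]=[C:7](C)[O:1]1`

`CC[N+:2](=[CH2:8])[O-:1].C[C:7]#[CH:4]>>CC[N:2]1[CH2:8][CH:4]=[C:7](C)[O:1]1`

The two reactions drawn here belong to one class: read from left to right, each is a 1,3-dipolar cycloaddition of a nitrone to an alkyne.

The single change between the two structures lies in the group on N2: the (methoxycarbonyl)methyl member carries a methylene carbon bearing a methyl ester, the ethyl member a methylene carbon bearing a methyl group. Each nitrone has a formal positive charge on N2, a formal negative charge on O1 and a double bond from N2 to the methylene carbon C8, and O1, N2 and C8 make up its three-atom reacting unit. The partner in both reactions is propyne, whose triple bond joins the terminal carbon C4, which bears hydrogen, to C7, which bears a methyl group. Two new bonds form, C8-C4 and O1-C7. No bond breaks as drawn: C8-N2 drops to a single bond, and C4-C7 goes from a triple to a double bond. The changed group stands directly on N2, next to both O1 and C8, and none of its own bonds forms or breaks. Each product is a neutral five-membered ring of O1, N2, C8, C4 and C7, with a methyl group on C7 and the member's own group on N2.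

Each structure is the one optimised at B3LYP-D3(BJ)/def2-SVP, whatever the level of its energy; two barriers that lie 1.0 kcal/mol or less apart count as too close to call; for either member a barrier is the height above the separated molecules; all barriers here are electronic energies in the gas phase.

The (methoxycarbonyl)methyl member comes to a barrier of 5.5 kcal/mol at B3LYP-D3(BJ)/def2-SVP, the ethyl member to one of 8.8 kcal/mol: the (methoxycarbonyl)methyl member has the lower one, by 3.3 kcal/mol.

For the (methoxycarbonyl)methyl member the barrier at B3LYP-D3(BJ)/def2-TZVP is 10.3 kcal/mol, for the ethyl member it is 13.1 kcal/mol: the two lie 2.8 kcal/mol apart, and the (methoxycarbonyl)methyl member has the lower barrier.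

With the change of level the (methoxycarbonyl)methyl member's barrier moves by +4.8 kcal/mol and the ethyl member's by +4.3 kcal/mol: the gap (the ethyl member's barrier less the (methoxycarbonyl)methyl member's) goes from +3.3 kcal/mol to +2.8 kcal/mol and so moves by 0.5 kcal/mol.

For the 266 pairs counted in this class, which 274 reactions make up, the sizes of the moves have these medians: 4.9 kcal/mol for a barrier, 0.4 kcal/mol for a gap; for eight of ten gaps the move is 0.8 kcal/mol or less; among the 183 pairs with a called gap at B3LYP-D3(BJ)/def2-SVP the order is the same at B3LYP-D3(BJ)/def2-TZVP for 165, the other way round for none and too close to call for 18; the count holds this pair too.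

Should a further pair of this class come up, the gap at B3LYP-D3(BJ)/def2-SVP stands for the gap at B3LYP-D3(BJ)/def2-TZVP, give or take 0.8 kcal/mol in eight cases of ten; a barrier by itself moves by 4.9 kcal/mol in the median, at least twice as far as a gap (0.4 kcal/mol); these numbers leave aside how near either level comes to the truth.

For this pair the gap's move is 0.5 kcal/mol: within the 0.8 kcal/mol of eight in ten; and the order stands: the lower barrier is the (methoxycarbonyl)methyl member's at B3LYP-D3(BJ)/def2-SVP and at B3LYP-D3(BJ)/def2-TZVP.

How often such an estimate holds was counted on some computed cases of the class; for further cases it may hold less often.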